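The bonds come straight off the drawing, `CO[C:3](=[O:6])[N-:8][N+:5]#[C:1]C1CCC1>>CO[c:3]1[o:6][c:1](C2CCC2)[n:5][n:8]1`: C1-O6 is the one new bond, and none is drawn as breaking outright. Around it, C3-O6 drops to a single bond, N8-C3 rises to a double bond and C1-N5 drops to a double bond. O6 starts as the carbonyl oxygen on C3. C1 starts at the end of a triple bond to N5 and carries the cyclobutane ring. The formal charges of the reactant sit on N5, plus, and N8, minus, and the product carries none. The product has a five-membered ring.

The step drawn here, read from left to right, is a ring closure of an N-acyl nitrile imine to a 1,3,4-oxadiazole. The ring closes through the carbonyl oxygen of the alkoxycarbonyl group on nitrogen, not through that group's alkoxy oxygen.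

As somebody who makes molecules, I have plain questions. How high is this step? The same saddle point can be quoted as several numbers, so which one am I looking at? How far does the figure move with the kind of energy, and how far with the method on the same structures?

To start the count, energies are given in electronic energy at ωB97M-V/def2-TZVP//B3LYP-D3(BJ)/def2-SVP in the gas phase and a barrier is counted from the reactant at its lowest located minimum, unless something else is named. The calculation places the step at a barrier of 9.7 kcal/mol above the reactant at its lowest located minimum, in electronic energy at ωB97M-V/def2-TZVP//B3LYP-D3(BJ)/def2-SVP in the gas phase.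

Now I walk through the kinds of energy, one rung at a time. Every figure on this walk belongs to the same saddle point and the same reactant minimum. The next rung is a barrier of 9.3 kcal/mol above the reactant at its lowest located minimum, in electronic energy with zero-point energy at ωB97M-V/def2-TZVP//B3LYP-D3(BJ)/def2-SVP in the gas phase. Above that comes a barrier of 8.7 kcal/mol above the reactant at its lowest located minimum, in enthalpy at ωB97M-V/def2-TZVP//B3LYP-D3(BJ)/def2-SVP in the gas phase. The rung after that is the work it takes to bring a mole of molecules up to the saddle point at a set temperature and pressure, with all their thermal motion counted in. The plain harmonic treatment yields a barrier of 11.1 kcal/mol above the reactant at its lowest located minimum, in free energy (harmonic, 1 atm) at ωB97M-V/def2-TZVP//B3LYP-D3(BJ)/def2-SVP in the gas phase. A separate treatment of the low modes yields a barrier of 10.4 kcal/mol above the reactant at its lowest located minimum, in free energy (low modes after Grimme, 1 atm) at ωB97M-V/def2-TZVP//B3LYP-D3(BJ)/def2-SVP in the gas phase. The standard state is the remaining choice. The harmonic route then shows a barrier of 11.1 kcal/mol above the reactant at its lowest located minimum, in free energy (harmonic, 1 M) at ωB97M-V/def2-TZVP//B3LYP-D3(BJ)/def2-SVP in the gas phase. The low-mode route shows a barrier of 10.4 kcal/mol above the reactant at its lowest located minimum, in free energy (low modes after Grimme, 1 M) at ωB97M-V/def2-TZVP//B3LYP-D3(BJ)/def2-SVP in the gas phase.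

Next I hold the structures still and swap the method. Keeping the structures of the saddle point and of the minima on both sides as B3LYP-D3(BJ)/def2-SVP gave them, the barrier in electronic energy above the reactant at its lowest located minimum in the gas phase is 11.5 kcal/mol at B3LYP-D3(BJ)/def2-SVP, 9.7 kcal/mol at B3LYP-D3(BJ)/6-31G(d), 12.3 kcal/mol at M06-2X/6-31G(d), 11.5 kcal/mol at ωB97X-D/def2-TZVP and 9.7 kcal/mol at ωB97M-V/def2-TZVP. Now the comparisons one by one. Set against B3LYP-D3(BJ)/def2-SVP, B3LYP-D3(BJ)/6-31G(d)//B3LYP-D3(BJ)/def2-SVP lowers the barrier, counted from the reactant at its lowest located minimum, by 1.8 kcal/mol; both barriers are in electronic energy in the gas phase. Next, set against B3LYP-D3(BJ)/def2-SVP, M06-2X/6-31G(d)//B3LYP-D3(BJ)/def2-SVP moves the barrier, counted from the reactant at its lowest located minimum, by 0.8 kcal/mol: the two values count as about the same; both barriers are in electronic energy in the gas phase. Then, set against B3LYP-D3(BJ)/def2-SVP, ωB97X-D/def2-TZVP//B3LYP-D3(BJ)/def2-SVP moves the barrier, counted from the reactant at its lowest located minimum, by 0.0 kcal/mol: the two values count as about the same; both barriers are in electronic energy in the gas phase.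

That leaves the far side of the saddle point, the ring `COc1nnc(C2CCC2)o1`. The step has a reaction energy that comes to -31.9 kcal/mol between the minima at the two ends of the path, in electronic energy at ωB97M-V/def2-TZVP//B3LYP-D3(BJ)/def2-SVP in the gas phase. It shows a reaction energy that comes to -23.5 kcal/mol between the minima at the two ends of the path, in electronic energy at B3LYP-D3(BJ)/def2-SVP in the gas phase.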